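`C[S:8]C.N#C[CH2:2][Br:3]`

Notes to self on the sulfur and bromide case. Groups as drawn: S8 sits between two methyl groups, and C2 is a methylene bearing a cyano group and Br3. The sulfide is `CSC` and the bromide partner is `N#CCBr`. The whole step as drawn: `C[S:8]C.N#C[CH2:2][Br:3]>>C[S+:8](C)[CH2:2]C#N.[Br-:3]`. Two bonds change: S8-C2 forms and C2-Br3 breaks. The methyl groups stay on S8, and the cyano group stays on C2. S8 is neutral on the left and carries a formal positive charge on the right, with three carbons on it. Br3 stands alone on the right as an anion. As drawn, from left to right, this step is a bimolecular alkylation of a sulfide by an alkyl halide to a sulfonium salt.

From the structures one would expect C2 to be open to attack by S8. The forecaster thought that the neutral sulfide would be a good nucleophile. The forecaster reasoned that the cyano group would make C2 more electrophilic. Bromide should be a good leaving group, and the polar medium should stabilise the polarised transition state. The forecaster judged that the barrier would come from weighing these aids against the intrinsic cost of generating ions. The forecaster pictured a displacement in one continuous stage through one transition state. The forecaster argued that the carbon-bromine bond would stretch as the sulfur-carbon bond formed. The forecaster assumed that the two bonds would change together. That transition state was expected to be central.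

Now for the calculation. Energies are given in electronic energy at B3LYP-D3(BJ)/ma-def2-SVP (with p functions on hydrogen) in a conductor-like polarizable continuum model of acetonitrile, unless something else is named, and a barrier is counted from the complex of the two partners; the geometries were optimised in that medium too. The charges are IAO charges and the bond orders are of Wiberg's kind, in the IAO basis.

S8-C2 and C2-Br3 are the bonds to watch. At 2% of the stretch of the path in which the bonds change the electronic energy at B3LYP-D3(BJ)/ma-def2-SVP (with p functions on hydrogen) in a conductor-like polarizable continuum model of acetonitrile is 2.9 kcal/mol above the complex of the two partners, with S8-C2 at 2.93 Å (bond order 0.06), C2-Br3 at 2.06 Å (0.88). Does the path need more than one stage? The blind forecast that the path would run in one stage holds: the path has a single stage.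

Where does the transition state lie? The transition state lies at 48% of the stretch of the path in which the bonds change. What do S8-C2 and C2-Br3 look like there? At 48% of the stretch of the path in which the bonds change the electronic energy at B3LYP-D3(BJ)/ma-def2-SVP (with p functions on hydrogen) in a conductor-like polarizable continuum model of acetonitrile is 12.9 kcal/mol above the complex of the two partners, with S8-C2 at 2.47 Å (bond order 0.39), C2-Br3 at 2.51 Å (0.44). The blind forecast that the transition state would be central holds: the two forming and breaking bonds have made 48% of their change in bond order at the transition state, on average: by that measure (under 40% early, over 60% late) it is central; where it lies on the way, in per cent of the stretch, is another measure.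

How high is the climb to it? The calculation arrives at a barrier in electronic energy above the complex of the two partners at ωB97M-V/def2-TZVP//B3LYP-D3(BJ)/ma-def2-SVP (with p functions on hydrogen) in a conductor-like polarizable continuum model of acetonitrile that comes to 20.9 kcal/mol. Beside that figure stands a barrier in electronic energy above the complex of the two partners at B3LYP-D3(BJ)/ma-def2-SVP (with p functions on hydrogen) in a conductor-like polarizable continuum model of acetonitrile that comes to 12.9 kcal/mol. The blind forecast of 16.0 kcal/mol for the barrier in electronic energy above the complex of the two partners at B3LYP-D3(BJ)/ma-def2-SVP (with p functions on hydrogen) in a conductor-like polarizable continuum model of acetonitrile lies 3.1 kcal/mol over the calculated value. As to the sequence, the blind forecast that the two bonds would change together along the path has the numbers leaning against it: they put the breaking of C2-Br3 ahead of the forming of S8-C2, though not by enough on every measure for a firm call.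

Past the barrier, C2 is the atom to watch, with S8 on one bond and Br3 on the other. At 96% of the stretch of the path in which the bonds change the electronic energy at B3LYP-D3(BJ)/ma-def2-SVP (with p functions on hydrogen) in a conductor-like polarizable continuum model of acetonitrile is 0.7 kcal/mol below the complex of the two partners, with S8-C2 at 1.97 Å (bond order 0.85), C2-Br3 at 2.95 Å (0.06). The point at 96% of that stretch is not the path's end: its energy stands 8.0 kcal/mol above the minimum at the product end of the path. The step comes out with a -8.7 kcal/mol reaction energy in electronic energy between the minima at the two ends of the path at B3LYP-D3(BJ)/ma-def2-SVP (with p functions on hydrogen) in a conductor-like polarizable continuum model of acetonitrile.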